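Take nothing on trust, and begin with what the drawing commits to. In the amine borane `COC[NH2+:4][BH3-:6]`, N4 carries a methoxymethyl group, H4 and a second hydrogen, and it is bonded to B6, which carries H6 and two other hydrogens. N4 bears the formal positive charge and B6 the formal negative one. In the imine `C/[N:1]=[CH:9]/c1ccoc1`, N1 carries a methyl group and is doubly bonded to C9, and C9 carries a furan ring and one hydrogen.

The step as drawn runs `COC[NH2+:4][BH3-:6].C/[N:1]=[CH:9]/c1ccoc1>>COC[NH:4][BH2:6].C[NH:1][CH2:9]c1ccoc1`. The step drawn here, read from left to right, is a transfer of two hydrogens from an amine borane to an imine.

Read the labels across the arrow. H4 goes from N4 to N1, and H6 goes from B6 to C9. So two bonds form, H4-N1 and H6-C9, and two break, H4-N4 and B6-H6. C9 is the carbon that takes H6 and N1 the nitrogen that takes H4, so each end of the imine's double bond receives one hydrogen. C9-N1 drops to a single bond. The ring, the methyl group and the methoxymethyl group stand unchanged on both sides. On the right, N4 keeps one hydrogen and B6 two. Both formal charges are gone from the drawing there.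

That much is bookkeeping. Energies and distances along the way need terms of their own. Unless something else is named, barriers are counted from the complex of the two partners and given in electronic energy, in the gas phase, at B3LYP-D3(BJ)/def2-SVP. The bond orders are of Wiberg's kind, in the IAO basis.

Where do H4 and H6 stand between their old partners and their new ones? 6% of the way along the stretch of the path in which the bonds change, the electronic energy at B3LYP-D3(BJ)/def2-SVP in the gas phase lies 9.3 kcal/mol above the complex of the two partners; H4-N1 measures 1.62 Å (bond order 0.16), H6-C9 measures 2.06 Å (0.05), H4-N4 measures 1.06 Å (0.73), B6-H6 measures 1.23 Å (0.91).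

Where does the transition state lie? The transition state lies at 37% of the stretch of the path in which the bonds change. How far have H4-N1, H6-C9, H4-N4 and B6-H6 come there in bond order? The four forming and breaking bonds have made 37% of their change in bond order at the transition state, on average: by that measure (under 40% early, over 60% late) it is early; where it lies on the way, in per cent of the stretch, is another measure. How high does the transition state stand? The climb comes out as a 17.8 kcal/mol barrier at B3LYP-D3(BJ)/def2-SVP in the gas phase, in electronic energy, above the complex of the two partners. Beside it stands a 20.9 kcal/mol barrier at ωB97M-V/def2-TZVP//B3LYP-D3(BJ)/def2-SVP in the gas phase, in electronic energy, above the complex of the two partners. The path has a single stage.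

What, further on, of H6 between B6 and C9, and of H4 between N4 and N1? 74% of the way along the stretch of the path in which the bonds change, the electronic energy at B3LYP-D3(BJ)/def2-SVP in the gas phase lies 5.5 kcal/mol below the complex of the two partners; H4-N1 measures 1.02 Å (bond order 0.84), H6-C9 measures 1.14 Å (0.80), H4-N4 measures 1.81 Å (0.07), B6-H6 measures 1.80 Å (0.12). The point at 74% of that stretch is not the path's end: its energy stands 16.1 kcal/mol above the minimum at the product end of the path. The calculation finds a -21.6 kcal/mol reaction energy at B3LYP-D3(BJ)/def2-SVP in the gas phase, in electronic energy, between the minima at the two ends of the path.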